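`CO[C@:5]1(C(C)C)[CH:4]=[CH:3][C:7]1=O`

What can be read off before anything is computed? C5 is a ring carbon that carries two groups, a methoxy group and an isopropyl group, and it has no hydrogen. Its ring neighbours are C4 and C7. C7 is the carbonyl carbon, and it sits next to C3. C3 and C4 are the two carbons of the ring double bond, and each bears one hydrogen. The reactant holds a four-membered ring. The product holds no ring at all.

The step is drawn as `CO[C@:5]1(C(C)C)[CH:4]=[CH:3][C:7]1=O>>CO/[C:5](C(C)C)=[CH:4]/[CH:3]=[C:7]=O`.

What must change between the two sides? C7-C5 breaks. C4-C5 rises to a double bond, C7-C3 rises to a double bond, and C3-C4 drops to a single bond. The step drawn here, read from left to right, is an electrocyclic ring opening of a cyclobutenone to a vinylketene.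

What would a reader predict from these groups alone? The forecaster reasoned that the methoxy donor on C5 should weaken C7-C5 and stabilize the transition state. It expected a barrier below that of a bare cyclobutenone. Opening the small ring should also lower the barrier compared with an ordinary sigma bond cleavage. The forecaster thought the isopropyl group should be accommodated on its way inward, since the ketene would be linear and slim. The forecaster argued that forming the ketene should recover much of the pi bonding and make the opening easier than for a plain cyclobutene. The forecaster inferred one figure for the barrier from these effects.

Where should the top of the path stand? The forecaster reasoned that the step should be only mildly endothermic or near thermoneutral, so the transition state should sit about midway along the stretching and rotation. At that point C7-C5 should be elongated and the ring ends only partly rotated. The forecaster pictured cleavage and rotation as one continuous motion through a single saddle point, with no intermediate and no second phase.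

All of this is still untested, and a sceptic wants the terms fixed before looking at any value. For everything that comes next, unless something else is named, an energy here is an electronic energy at B3LYP-D3(BJ)/def2-SVP in the gas phase, and a barrier is counted from the minimum at the reactant end of the path. Bond orders are Wiberg bond orders in the IAO basis.

The bond to watch is the one that breaks, so what does it look like on the way up? 24% into the stretch of the path in which the bonds change, the electronic energy at B3LYP-D3(BJ)/def2-SVP in the gas phase stands at 10.8 kcal/mol above the minimum at the reactant end of the path; C7-C5 is 1.78 Å long (bond order 0.75).

Where along the path does the top lie? The transition state lies at 61% of the stretch of the path in which the bonds change. And where does the breaking bond reach the middle of its own change? C7-C5 reaches half of its change at 55% of that stretch. As for the position of the saddle point, the blind forecast that the transition state would be central holds: judged by how far the bond changes have come, the transition state is central.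

How high is that saddle point? The path itself has a barrier in electronic energy above the minimum at the reactant end of the path at B3LYP-D3(BJ)/def2-SVP in the gas phase that comes to 23.7 kcal/mol. Beside it stands a barrier in electronic energy above the minimum at the reactant end of the path at ωB97M-V/def2-TZVP//B3LYP-D3(BJ)/def2-SVP in the gas phase that comes to 28.1 kcal/mol. On the height, the blind forecast of 25.0 kcal/mol for the barrier in electronic energy above the minimum at the reactant end of the path at B3LYP-D3(BJ)/def2-SVP in the gas phase was 1.3 kcal/mol too high, which counts as a hit.

How many stages does the path need, and is there any stop on the way? The blind forecast that the path would run in one stage holds: the path runs in one stage.

One question is left for the far side of the saddle point: what is left of the breaking bond there? 99% into the stretch of the path in which the bonds change, the electronic energy at B3LYP-D3(BJ)/def2-SVP in the gas phase stands at 11.8 kcal/mol above the minimum at the reactant end of the path; C7-C5 is 2.52 Å long (bond order 0.08). At 99% of that stretch the path is not yet at its end: the energy there lies 16.7 kcal/mol above the minimum at the product end of the path. The calculation gives a reaction energy of -4.9 kcal/mol in electronic energy between the minima at the two ends of the path at B3LYP-D3(BJ)/def2-SVP in the gas phase.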